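`C/[CH:5]=[CH:9]\OC(F)(F)F.Fc1cc(F)cc([C:4](=[O:2])[O:8][OH:6])c1`

Start with what you can read off the drawing. C5 carries a methyl group, C9 carries a trifluoromethoxy group, and a double bond joins the two. In the partner, O6 stands at the end of a peroxy chain: it holds H6 and is bonded to O8. O8 is bonded to C4, and C4 also bears the carbonyl oxygen O2 and a ring with two fluorine atoms. Here is the reaction as drawn: `C/[CH:5]=[CH:9]\OC(F)(F)F.Fc1cc(F)cc([C:4](=[O:2])[O:8][OH:6])c1>>C[C@@H:5]1[C@H:9](OC(F)(F)F)[O:6]1.Fc1cc(F)cc([C:4]([OH:2])=[O:8])c1`. As drawn, from left to right, this step is an epoxidation of an alkene by a peracid (the Prilezhaev reaction). Three bonds form, C5-O6, C9-O6 and H6-O2, and two break, O6-H6 and O6-O8.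

What would you predict from these structures alone? The forecaster thought that the ether oxygen on C9 would feed the double bond, with the trifluoromethyl group damping that donation. It reasoned that the ring fluorine atoms would make O6 more electrophilic and the departing acid a better leaving group. The forecaster concluded that both effects would lower the barrier relative to a plain alkene and a plain peracid. The forecaster expected H6 to stay on O6 through the transition state and to pass to O2 only once the acid fragment had largely separated. On that picture C5-O6 would change before O6-H6. The forecaster reasoned that an activated alkene and a strongly exothermic reaction would keep the transition state from being late. With the damping taken into account, it expected a central transition state. The forecaster pictured a first phase of oxygen transfer and a second phase of proton migration, so it expected a path in two stages.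

Two conventions now. Unless something else is named, barriers are counted from the complex of the two partners and given in electronic energy, in the gas phase, at B3LYP-D3(BJ)/def2-SVP. By bond order is meant the Wiberg bond order in the IAO basis, by charge the IAO charge.

Watch O6 and its distances to C5 and C9. At 1% of the stretch of the path in which the bonds change, the electronic energy at B3LYP-D3(BJ)/def2-SVP in the gas phase is 9.2 kcal/mol above the complex of the two partners, with C5-O6 at 2.44 Å (bond order 0.05), C9-O6 at 2.46 Å (0.04), H6-O2 at 1.72 Å (0.11), O6-H6 at 0.99 Å (0.75), O6-O8 at 1.47 Å (0.92).

Where does the transition state lie? The transition state comes at 38% of the stretch of the path in which the bonds change. The blind forecast that the transition state would be central does not hold: at the transition state the several forming and breaking bonds stand, on average, at 26% of their change in bond order; under 40% counts as early and over 60% as late, so it is early; the per cent of the stretch measures something else, the place on the way.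

How high is it? The calculation gives a barrier that comes to 26.5 kcal/mol in electronic energy above the complex of the two partners at ωB97M-V/def2-TZVP//B3LYP-D3(BJ)/def2-SVP in the gas phase. Right beside it stands a barrier that comes to 18.2 kcal/mol in electronic energy above the complex of the two partners at B3LYP-D3(BJ)/def2-SVP in the gas phase. The blind forecast of 13.0 kcal/mol for the barrier in electronic energy above the complex of the two partners at B3LYP-D3(BJ)/def2-SVP in the gas phase lies 5.2 kcal/mol under the calculated value.

Do the bonds change together or one after the other? Along the path O6-O8 changes before O6-H6, and along the path H6-O2 and O6-H6 change together. Next, set C5-O6 beside O6-H6. The blind forecast that C5-O6 would change before O6-H6 along the path holds: along the path C5-O6 changes before O6-H6. As for the shape of the path, the forecast that the path would run in two stages does not hold: the path has a single stage.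

Now watch H6, between O6 and O2. At 75% of the stretch of the path in which the bonds change, the electronic energy at B3LYP-D3(BJ)/def2-SVP in the gas phase is 2.8 kcal/mol above the complex of the two partners, with C5-O6 at 1.71 Å (bond order 0.70), C9-O6 at 1.77 Å (0.63), H6-O2 at 1.45 Å (0.32), O6-H6 at 1.14 Å (0.54), O6-O8 at 2.16 Å (0.11). At 75% of that stretch the path is not yet at its end: the energy there lies 61.7 kcal/mol above the minimum at the product end of the path. Next comes a reaction energy of -58.9 kcal/mol in electronic energy between the minima at the two ends of the path at B3LYP-D3(BJ)/def2-SVP in the gas phase.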